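Student: How high is the barrier for turning `C1O[C@H]2[C@H]3O[C@@H]1[C@H]32` into `[C-]1=[O+][C@H]2COC[C@@H]12`, and how close would a guess made from the drawings alone come?

Begin with what the forecaster could see, and what stayed hidden. It had the two drawn structures, the list of bonds that change, the level and the medium, and the questions to be answered. It had no energy, no distance and no bond order from the calculation.

With labels on the reacting atoms the step is `C1O[C@@H:4]2[C@@H]3[C@H]1[O:3][C@@H:6]32>>C1O[CH2:4][C@@H]2[C@H]1[O+:3]=[C-:6]2`. The reactant is a cage of fused rings, and one of them is a three-membered carbon ring that holds both C4 and C6. C6 carries H6 and is also bonded to O3. Three things happen in the drawing. C4-C6 breaks, which opens the three-membered ring. C6-H6 breaks. C4-H6 forms, so the hydrogen ends up on the neighbouring carbon. C6 is left with two neighbours only, O3 and one ring carbon, and the product is drawn with a formal negative charge on C6 and a formal positive charge on O3. The three reacting atoms C4, C6 and H6 make up a ring of three atoms at the transition state.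

From these drawings the forecaster reasoned toward a barrier. It reasoned that giving up a full carbon-carbon bond to leave a two-coordinate carbon should cost a great deal of energy. The forecaster thought that the opening of the small ring and the oxygen next to C6 would give some of that cost back. The barrier was expected to be the cost of reaching the product with a small reverse barrier on top.

The forecaster argued about the geometry from the reverse direction. It pictured the two-coordinate carbon inserting into the nearby bond to hydrogen, and it expected that reverse step to have its saddle point close to its own start. The forward transition state should then lie near the product side. The forecaster concluded that C4-C6 would be stretched beyond a bonding distance, and that H6 would already sit close to C4 with the new bond still somewhat stretched.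

Now the calculation, geometry first. The calculation gives a C4-C6 distance of 1.52 Å at the reactant end of the path and a C6-H6 distance of 1.09 Å. At the saddle point it finds C4-H6 at 1.39 Å and C6-H6 at 1.34 Å and C4-C6 at 2.00 Å at the transition state. For the new bond, the path ends with a C4-H6 distance of 1.10 Å at the product end of the path.

How far have the bonds changed at that point? A word on the bookkeeping: the charges are IAO charges and the bond orders are of Wiberg's kind, in the IAO basis, at B3LYP-D3(BJ)/def2-SVP. The calculation then gives a C4-H6 bond order of 0.39 at the transition state, a C6-H6 bond order of 0.52 and a C4-C6 bond order of 0.44. The bond from C6 to oxygen is drawn differently on the two sides, and the calculation gives a C6-O3 bond order of 1.11. As an average over the changing bonds, the three forming and breaking bonds have made 47% of their change in bond order on average. On the course of the path, along the path the bonds change in one stage.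

The charges on the three reacting atoms can be followed as well. The calculation starts from C6 with a charge of 0.07 e at the reactant end of the path, H6 with a charge of 0.14 e and C4 with a charge of 0.05 e. At the saddle point it gives C6 with a charge of -0.06 e at the transition state, H6 with a charge of 0.15 e and C4 with a charge of 0.04 e.

Then your actual question, the energy. The convention comes once: barriers are counted from the minimum at the reactant end of the path; unless something else is named they are given in electronic energy, in the gas phase, at ωB97M-V/def2-TZVP//B3LYP-D3(BJ)/def2-SVP. The calculation gives a 50.2 kcal/mol barrier in electronic energy above the minimum at the reactant end of the path at ωB97M-V/def2-TZVP//B3LYP-D3(BJ)/def2-SVP in the gas phase. For the step as a whole it gives a reaction energy of 20.7 kcal/mol in electronic energy between the minima at the two ends of the path at ωB97M-V/def2-TZVP//B3LYP-D3(BJ)/def2-SVP in the gas phase. At this level the reverse barrier, the gap between these energies, is larger than the forecaster expected. A check with other functionals is available too: the same saddle point gives a barrier in electronic energy above the minimum at the reactant end of the path in the gas phase of 49.5 kcal/mol at B3LYP-D3(BJ)/def2-SVP, 52.7 kcal/mol at M06-2X/def2-TZVP and 50.2 kcal/mol at ωB97M-V/def2-TZVP.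

That leaves the guesses, one at a time. On the new bond to hydrogen, the blind forecast of 1.30 Å for C4-H6 at the transition state came out 0.09 Å too short, which counts as a hit. On the opening ring bond, the forecast of 2.15 Å for C4-C6 came out 0.15 Å too long, which counts as a hit. On the place of the saddle point along the path, the blind forecast that the transition state would be late does not hold: the transition state is central. On the height of the climb, the blind forecast of 62.0 kcal/mol for the barrier in electronic energy above the minimum at the reactant end of the path at ωB97M-V/def2-TZVP//B3LYP-D3(BJ)/def2-SVP in the gas phase came out 11.8 kcal/mol too high.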